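`Clc1ccc([C:5]#[N+:4][S-:8])cc1.CCO[C:2]#[CH:7]`

An ethoxy group sits on C2 of the alkyne `CCO[C:2]#[CH:7]`, and the other alkyne carbon, C7, carries one hydrogen; a para-chlorophenyl group sits on C5 of `Clc1ccc([C:5]#[N+:4][S-:8])cc1`, where N4 stands between C5 and the terminal sulfur S8. The right side of the step is `CCO[c:2]1[s:8][n:4][c:5](-c2ccc(Cl)cc2)[cH:7]1`. As drawn, from left to right, this step is a 1,3-dipolar cycloaddition of a nitrile sulfide to an alkyne.

In the drawing of the nitrile sulfide, C5 is triple-bonded to N4, N4 bears a formal positive charge and S8 a formal negative charge. The alkyne is the ethyl ether of ethyne: its oxygen links the ethyl group to C2, and C2 is triple-bonded to C7. The product is drawn with no formal charge. It is an isothiazole, a five-membered ring of one sulfur, one nitrogen and three carbons, with the sulfur and the nitrogen adjacent. Two bonds form: C5-C7 joins the aryl-bearing carbon of the nitrile sulfide to the hydrogen-bearing carbon of the alkyne, and S8-C2 joins the sulfur to the ethoxy-bearing carbon. No connection between two atoms is gone on the product side. C5-N4 and C7-C2, triple bonds on the left, are ring bonds on the right, each a double bond in a Kekulé drawing of the ring. C7, with its hydrogen, is the ring carbon between C5 and C2.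

By reaction energy is meant the difference between the separate, relaxed molecules of the two sides; both levels are run on one set of geometries, from B3LYP-D3(BJ)/def2-SVP; the comparison is of electronic energies in the gas phase. From B3LYP/def2-SVP to B3LYP-D3(BJ)/def2-SVP this step's reaction energy goes from -79.5 kcal/mol to -86.8 kcal/mol, a shift of -7.3 kcal/mol. In this class, with 396 steps counted, the median shift is -8.8 kcal/mol and eight of ten fall between -10.6 kcal/mol and -7.0 kcal/mol; this step, one of those counted, lies inside that span. For a further step of this class, take 8.8 kcal/mol off its reaction energy at B3LYP/def2-SVP to estimate the one at B3LYP-D3(BJ)/def2-SVP, with a margin of 1.8 kcal/mol, as far as that span reaches from the median; the margin tells how well the one level can stand in for the other in this class, not how accurate either is. This step by the rule: -79.5 kcal/mol less 8.8 kcal/mol comes to -88.3 kcal/mol, against -86.8 kcal/mol at B3LYP-D3(BJ)/def2-SVP; the difference, 1.5 kcal/mol, is inside the margin.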